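Which bonds change in this step, and what sits beside them?

Take the groups around the reacting atoms from the labelled drawing: `CC(=O)[C@@]1(C)C[C@H:7]2[N:6]=[N:3][C@@H:4]1[CH:9]=[N:1]2>>CC(=O)[C@@]1(C)C[CH:7]=[N:1][CH:9]=[CH:4]1.[N:3]#[N:6]`.

As drawn, from left to right, this step is a retro-Diels-Alder loss of dinitrogen from the bicyclic adduct of an azine and an alkene.

The reactant is a bicycle with two bridgehead carbons, C4 and C7, each bearing one hydrogen. Three bridges join them. One is the pair N3 and N6, double-bonded to each other, with N3 on C4 and N6 on C7. Another runs from C4 through C9, which bears one hydrogen, to N1, with a drawn double bond between C9 and N1 and a single bond from N1 to C7. The third is two carbons long: a ring methylene on C7, then a carbon bearing an acetyl group and a methyl group, bonded to C4. That substituted carbon is the neighbour of C4. On the product side stand two molecules. One is dinitrogen, `[N:3]#[N:6]`, made of N3 and N6 alone. The other is `CC(=O)[C@]1(C)[CH:4]=[CH:9][N:1]=[CH:7]C1`, a six-membered ring with one nitrogen, N1. The bonds C4-N3 and N6-C7 are lost. N3-N6 rises to a triple bond. In the ring, C4-C9 rises to a double bond, C7-N1 rises to a double bond, and N1-C9 drops to a single bond.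

Both levels are run on one set of geometries, from B3LYP-D3(BJ)/def2-SVP; all energies are electronic energies in the gas phase; a reaction energy is the difference between the separate, relaxed molecules of the two sides. At B3LYP-D3(BJ)/def2-SVP this step's reaction energy is -31.1 kcal/mol; at B3LYP-D3(BJ)/def2-TZVP it is -37.4 kcal/mol; the shift is -6.3 kcal/mol. Within the class, over 538 counted steps, the shift has a median of -5.9 kcal/mol, eight of ten from -6.4 kcal/mol to -5.3 kcal/mol; this step is among those counted and lies inside that span. For a further step of this class, take 5.9 kcal/mol off its reaction energy at B3LYP-D3(BJ)/def2-SVP to estimate the one at B3LYP-D3(BJ)/def2-TZVP; 0.6 kcal/mol is the margin, that span's farthest reach from its median; what the margin covers is the shift's spread among the counted steps, not the error of either level. On this step: -31.1 kcal/mol less 5.9 kcal/mol gives -37.0 kcal/mol, where B3LYP-D3(BJ)/def2-TZVP gives -37.4 kcal/mol; the difference, 0.4 kcal/mol, is inside the margin.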